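`c1ccc(-[c:3]2nc[cH:1][n:8][n:2]2)cc1.C1CC1[C:9]#[CH:7]`

Which bonds have to be made and broken here, among C3-C7, C1-C9, C3-N2 and N8-C1? Read them off the reaction as drawn: `c1ccc(-[c:3]2nc[cH:1][n:8][n:2]2)cc1.C1CC1[C:9]#[CH:7]>>c1ccc(-[c:3]2nc[cH:1][c:9](C3CC3)[cH:7]2)cc1.[N:8]#[N:2]`. The step drawn here, read from left to right, is a Diels-Alder reaction of a triazine or pyridazine with an alkyne in which dinitrogen leaves in the same kinetic step. From the saddle point the path followed at this level leads down to the aromatic ring and dinitrogen and passes the bicyclic adduct's geometry without stopping at a minimum.

What are the two molecules? The one on your left is a triazine, a six-membered ring holding three nitrogen atoms, and you find N2 and N8 bonded directly to each other in it. C3 is the ring neighbour of N2 and carries the phenyl group; its other ring neighbour is an unlabelled nitrogen. C1 is the ring neighbour of N8 and carries a hydrogen; its other ring neighbour is an unlabelled ring carbon. The partner is a terminal alkyne: a triple bond joins C7 and C9, C7 carries a hydrogen, and C9 carries the cyclopropyl group.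

Which atoms pair up? Two bonds form, C3-C7 and C1-C9. What has to go? Two bonds break, C3-N2 and N8-C1, and these cut N2 and N8 out of the ring. Those two atoms stay bonded to each other and leave as dinitrogen, with a triple bond between them. What is new in the product? A pyridine ring, in which C7 and C9 stand where N2 and N8 stood, joined by a ring bond; C7 bears its hydrogen, C9 its cyclopropyl group, and the unlabelled nitrogen is the one nitrogen of the ring.

The two barriers are taken from the separated molecules; one level serves throughout, B3LYP-D3(BJ)/def2-SVP in the gas phase, for geometries and harmonic frequencies too; in this class two molecules meet at the saddle point. At absolute zero the vibrations still hold energy, the zero-point energy; its change up to the saddle point corrects the electronic barrier. This step's barrier goes from 20.9 kcal/mol in electronic energy to 21.4 kcal/mol with zero-point energy: by +0.5 kcal/mol. 40 steps of the class are counted: their median correction is +0.7 kcal/mol, and four of five run from +0.4 kcal/mol to +1.1 kcal/mol; this step's correction lies inside that range. To estimate a further step of this class, add 0.7 kcal/mol to its electronic barrier and expect to be within 0.4 kcal/mol, as for at least four in five counted steps. Here: 21.6 kcal/mol by the sum, 21.4 kcal/mol by the calculation: 0.2 kcal/mol apart, inside the margin.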